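Let us put the step on the board and look at what sits on the reacting atoms: `COC(=O)CC[S:1]C.C1CC1[CH2:9][Cl:2]>>COC(=O)CC[S@@+:1](C)[CH2:9]C1CC1.[Cl-:2]`. On the left, S1 carries a methyl group and a chain of two methylene groups that ends in a methyl ester group. C9 is a methylene carbon with a cyclopropyl ring on one side and Cl2 on the other. On the right, S1 has three carbons on it and a formal positive charge, and the chloride stands alone as an anion. So S1-C9 forms and C9-Cl2 breaks, and two neutral molecules become two ions.

As drawn, from left to right, this step is a bimolecular alkylation of a sulfide by an alkyl halide to a sulfonium salt.

We start with the reasoning of a forecaster who saw only the structures. The forecaster reasoned that the ester group would withdraw electron density from S1 only weakly. It expected a slight loss of nucleophilicity at the sulfur. The forecaster judged that the cyclopropyl ring would have a small net effect on the barrier compared with a plain primary chloride. Chloride should be a competent leaving group, and sulfur should be a soft, polarizable nucleophile. The forecaster concluded that the barrier would be typical of a sulfide attacking a primary alkyl chloride in a polar medium. The forecaster also reasoned that the step would create charge absent before. The polar medium should stabilise the ions, but that stabilisation should fall short of paying for the separation. The new sulfur-carbon bond should offset the cost only partly, so the forecaster concluded that the reaction would be endothermic.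

Now to the energies: what follows is electronic energy at ωB97M-V/def2-TZVP on geometries from B3LYP-D3(BJ)/ma-def2-SVP (with p functions on hydrogen) in a conductor-like polarizable continuum model of acetonitrile wherever nothing else is named, with each barrier counted from the separated molecules; the geometries were optimised in that medium too. For the climb to the saddle point the calculation gives a barrier of 19.7 kcal/mol in electronic energy above the separated molecules at ωB97M-V/def2-TZVP//B3LYP-D3(BJ)/ma-def2-SVP (with p functions on hydrogen) in a conductor-like polarizable continuum model of acetonitrile. The blind forecast of 28.0 kcal/mol for the barrier in electronic energy above the separated molecules at ωB97M-V/def2-TZVP//B3LYP-D3(BJ)/ma-def2-SVP (with p functions on hydrogen) in a conductor-like polarizable continuum model of acetonitrile was 8.3 kcal/mol too high.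

Next we walk through the other kinds of energy, starting from that bare electronic energy. With zero-point energy we have a barrier of 19.8 kcal/mol in electronic energy with zero-point energy above the separated molecules at ωB97M-V/def2-TZVP//B3LYP-D3(BJ)/ma-def2-SVP (with p functions on hydrogen) in a conductor-like polarizable continuum model of acetonitrile. Enthalpy brings us to a barrier of 20.1 kcal/mol in enthalpy above the separated molecules at ωB97M-V/def2-TZVP//B3LYP-D3(BJ)/ma-def2-SVP (with p functions on hydrogen) in a conductor-like polarizable continuum model of acetonitrile. Harmonic free energy gives a barrier of 30.9 kcal/mol in free energy (harmonic, 1 atm) above the separated molecules at ωB97M-V/def2-TZVP//B3LYP-D3(BJ)/ma-def2-SVP (with p functions on hydrogen) in a conductor-like polarizable continuum model of acetonitrile. The treatment of low modes after Grimme gives each vibration an entropy between that of a harmonic oscillator and that of a free rotor, the softer the vibration the closer to the rotor, and it leaves zero-point energy and enthalpy harmonic. With those low modes we reach a barrier of 32.5 kcal/mol in free energy (low modes after Grimme, 1 atm) above the separated molecules at ωB97M-V/def2-TZVP//B3LYP-D3(BJ)/ma-def2-SVP (with p functions on hydrogen) in a conductor-like polarizable continuum model of acetonitrile.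

The remaining choice among the kinds of energy is the standard state. The harmonic treatment gives a barrier of 29.0 kcal/mol in free energy (harmonic, 1 M) above the separated molecules at ωB97M-V/def2-TZVP//B3LYP-D3(BJ)/ma-def2-SVP (with p functions on hydrogen) in a conductor-like polarizable continuum model of acetonitrile. The low-mode treatment gives a barrier of 30.7 kcal/mol in free energy (low modes after Grimme, 1 M) above the separated molecules at ωB97M-V/def2-TZVP//B3LYP-D3(BJ)/ma-def2-SVP (with p functions on hydrogen) in a conductor-like polarizable continuum model of acetonitrile.

Now we keep the geometries as they are and change only the method. The barrier in electronic energy above the separated molecules in a conductor-like polarizable continuum model of acetonitrile, always with the saddle point and the minima on both sides as optimised at B3LYP-D3(BJ)/ma-def2-SVP (with p functions on hydrogen), comes to 9.7 kcal/mol at B3LYP-D3(BJ)/ma-def2-SVP (with p functions on hydrogen), 17.7 kcal/mol at PBE0-D3(BJ)/def2-TZVP, 20.2 kcal/mol at ωB97X-D/def2-TZVP and 19.7 kcal/mol at ωB97M-V/def2-TZVP.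

Where does the step lead? The path ends with a -3.9 kcal/mol reaction energy in electronic energy between the minima at the two ends of the path at ωB97M-V/def2-TZVP//B3LYP-D3(BJ)/ma-def2-SVP (with p functions on hydrogen) in a conductor-like polarizable continuum model of acetonitrile. The geometry's own level gives a -7.5 kcal/mol reaction energy in electronic energy between the minima at the two ends of the path at B3LYP-D3(BJ)/ma-def2-SVP (with p functions on hydrogen) in a conductor-like polarizable continuum model of acetonitrile. The calculation also has a -0.9 kcal/mol reaction energy in electronic energy between the separate, relaxed molecules of the two sides at ωB97M-V/def2-TZVP//B3LYP-D3(BJ)/ma-def2-SVP (with p functions on hydrogen) in a conductor-like polarizable continuum model of acetonitrile. The blind forecast of 8.0 kcal/mol for the reaction energy in electronic energy between the separate, relaxed molecules of the two sides at ωB97M-V/def2-TZVP//B3LYP-D3(BJ)/ma-def2-SVP (with p functions on hydrogen) in a conductor-like polarizable continuum model of acetonitrile was 8.9 kcal/mol too high.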